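`COc1cccc([S@@:7](=O)[O:2][CH2:6][CH:8]=[CH2:3])c1`

C3-S7 has to be made and C6-O2 has to be broken, and the drawing comes first: `COc1cccc([S@@:7](=O)[O:2][CH2:6][CH:8]=[CH2:3])c1>>COc1cccc([S@:7](=O)([CH2:3][CH:8]=[CH2:6])=[O:2])c1`. As drawn, from left to right, this step is a [2,3] rearrangement of an allyl sulfinate to an allyl sulfone. In the reactant S7 is drawn with a defined configuration and bears three groups: an unlabelled oxygen by a double bond, O2 by a single bond, and a benzene ring with a methoxy group meta to the carbon bonded to sulfur. O2 is bonded to C6, a methylene carbon. C6 is joined by a single bond to C8, which carries one hydrogen, and C8 is joined by a double bond to C3, a terminal methylene. The new bond to sulfur goes to C3, the chain end opposite the one that holds oxygen. C3-C8 drops to a single bond, C8-C6 rises to a double bond, and C6 is the terminal methylene of the product. O2-S7 rises to a double bond, and S7 in the product bears two doubly bonded oxygens, the ring carbon and C3. At the saddle point the reacting atoms S7, O2, C6, C8 and C3 form a ring of five atoms. Barriers are told in electronic energy, at B3LYP-D3(BJ)/def2-SVP; no structure was relaxed in a solvent model: each such model acts on the gas-phase geometries as they are; every barrier is taken from the reactant at its lowest located minimum. For this step the calculation gives a barrier of 31.4 kcal/mol in a conductor-like polarizable continuum model of acetonitrile and of 31.8 kcal/mol in the SMD (solvation model based on density) continuum model of acetonitrile; the shift with the change of model is +0.4 kcal/mol. Looking at all 96 counted steps of this class, the shifts centre on a median of +0.5 kcal/mol, with eight of ten inside +0.3 kcal/mol to +0.9 kcal/mol; this step is one of the counted; it lies within that span. If a further step of this class is in question, add 0.5 kcal/mol to the value in the conductor-like model of acetonitrile, and the result estimates that step's barrier in the SMD model of acetonitrile, the margin being 0.4 kcal/mol, the farthest that the span runs from its median; no error of a continuum model is in that margin, only the spread of the shift; more than half of the median shift is margin here (0.4 kcal/mol of 0.5 kcal/mol): the direction carries to a further step, the size much less so. Taking this step as the case, 31.4 kcal/mol plus 0.5 kcal/mol is 31.9 kcal/mol; the barrier computed in the SMD model of acetonitrile is 31.8 kcal/mol, a distance of 0.1 kcal/mol, inside the margin; with nothing added the gap would be 0.4 kcal/mol.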